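`C=[C:1]([O:3][C:9](=O)O)[N:7](C)N`

What happens when this molecule comes apart into two, and which bonds change on the way?

The ring of atoms in which the bonds change is made of C1, O3, C9 and N7, the four reacting atoms at the saddle point of `C=[C:1]([O:3][C:9](=O)O)[N:7](C)N>>C[N:7](N)[C:9](=O)O.C=[C:1]=[O:3]`. In this step a carbon-nitrogen bond forms, a carbon-nitrogen bond breaks, a carbon-oxygen bond breaks and a carbon-oxygen single bond becomes a double bond; the steps of its class, steps that start from one molecule, taken from two public data sets and computed anew, all share this pattern of bonds between the same elements. The sorting looks at the changing bonds and at which of them share an atom, at nothing beyond in the molecule; the members hold up to 10 non-hydrogen atoms.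

Let us read the reactant, `C=[C:1]([O:3][C:9](=O)O)[N:7](C)N`, from its drawing. C1 is an alkene carbon: a double bond joins it to a terminal methylene, and its two single bonds go to O3 and N7. O3 links C1 to C9. C9 is a carbonyl carbon that also carries a hydroxyl group, and with O3 it has three oxygens around it, a carbonate unit. N7 bears a methyl group and an amino group. In the reactant N7 has no bond to C9; the two atoms are connected through C1 and O3.

In this step N7-C9 forms, C9-O3 breaks and N7-C1 breaks, while C1-O3 rises to a double bond. Two molecules result. In `C[N:7](N)[C:9](=O)O`, a carbamic acid, the new N7-C9 bond gives N7 the carbonyl and hydroxyl unit. In `C=[C:1]=[O:3]`, a ketene, C1 bears the methylene and a double bond to O3.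

The two barriers are taken from the minimum at the reactant end of the path; one level serves throughout, B3LYP-D3(BJ)/def2-SVP in the gas phase, for geometries and harmonic frequencies too; in this class one molecule passes through the saddle point. A barrier with zero-point energy is the electronic barrier plus the change in the energy that vibrations retain at absolute zero. This step's barrier goes from 29.6 kcal/mol in electronic energy to 28.4 kcal/mol with zero-point energy: by -1.2 kcal/mol. 123 of this class's steps give a median correction of -1.9 kcal/mol; their middle four fifths span -2.9 kcal/mol to -1.2 kcal/mol; the step told here lies at the upper end of that range. For a further step of the class: its electronic barrier less 1.9 kcal/mol, margin 1.0 kcal/mol: enough in at least four of five counted steps. The rule's answer for this step is 27.7 kcal/mol, the calculated barrier 28.4 kcal/mol; they part by 0.7 kcal/mol: inside the margin.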